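Which groups sit on the reacting atoms? The reaction as drawn is `O=[C:6]([CH:8]=[N+:5]=[N-:2])[CH2:4]F>>[N:2]#[N:5].O=[C:6]=[CH:8][CH2:4]F`. C6 is a carbonyl carbon with three neighbours: the oxygen, the fluoromethyl carbon C4 and the diazo carbon C8. C8 carries one hydrogen and is doubly bonded to N5, which bears the formal positive charge. N5 is doubly bonded to N2, which bears the formal negative charge. C4 carries two hydrogens and the fluorine.

Which atoms leave? N5 and N2 leave as one molecule, `[N:2]#[N:5]`. C8-N5 breaks, and N5-N2 rises to a triple bond. What remains of the reactant is the ketene `O=C=CCF`.

Where does the fluoromethyl group end up? In the reactant C4 is bonded to C6, and in the ketene it is bonded to C8. So C4-C6 breaks and C4-C8 forms. The group shifts by one atom, from the carbonyl carbon to the carbon that has lost its nitrogen. Its fluorine and its two hydrogens stay on C4, and the group arrives whole.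

What becomes of the other two carbons? C6 keeps its oxygen, and C6-C8 rises to a double bond, so C6 ends with two double bonds, one to the oxygen and one to C8. C8 keeps its hydrogen and ends bonded to C6 and C4. Counted from the drawn structures, one bond forms, two break and two change order, all in the same step.

How high is the barrier of this step?

Each number in a solvent rests on single points at the gas-phase geometries, in electronic energy at B3LYP-D3(BJ)/def2-SVP, and is set against the gas phase; the barrier is counted from the minimum at the reactant end of the path; up to 0.5 kcal/mol counts as about the same. For this step the calculation gives a barrier of 44.5 kcal/mol in the gas phase.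

Acetonitrile raises the barrier by 1.2 kcal/mol in the conductor-like model and raises it by 1.7 kcal/mol in SMD. Toluene raises the barrier by 0.5 kcal/mol in the conductor-like model and raises it by 1.4 kcal/mol in SMD: the first counts as about the same as in the gas phase. In the conductor-like model the barrier comes out 0.7 kcal/mol higher in acetonitrile than in toluene.

Charges are IAO charges. The labelled atoms are the fluoromethyl carbon C4, the carbonyl carbon C6, the diazo carbon C8 and the two nitrogens N5 and N2, and at them C4-C8 forms, C4-C6 and C8-N5 break, C6-C8 rises to a double bond and N5-N2 rises to a triple bond. At the transition state the labelled atoms bear 0.28 e less charge, signs aside, than at the reactant end of the path. Take 100 steps computed alike whose labelled atoms bear over 0.10 e less charge, signs aside, at the transition state: acetonitrile in the conductor-like model lowers the barrier in 31 of them, leaves it about the same in 35 and raises it in 34; this step is among the 34 with the higher barrier; in SMD acetonitrile raises this step's barrier. On the same geometries the more reliable ωB97M-V/def2-TZVP gives this step a gas-phase barrier of 35.9 kcal/mol.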